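In the nitroalkane `C[C:5](C)([CH2:6]C1OCCO1)[N+:2](=[O:9])[O-:4]`, C5 is a tertiary carbon bearing two methyl groups and the nitro group, and the neighbouring C6 is a methylene carbon bearing H6, a second hydrogen and a dioxolane ring. That ring is five-membered, with two oxygen atoms bonded to the carbon that links it to C6. Within the nitro group, N2 carries the formal positive charge, O4 carries the formal negative charge, and O9 is double-bonded to N2. The reaction as drawn is `C[C:5](C)([CH2:6]C1OCCO1)[N+:2](=[O:9])[O-:4]>>C[C:5](C)=[CH:6]C1OCCO1.[N:2](=[O:9])[OH:4]`. The step drawn here, read from left to right, is a five-centre loss of nitrous acid from a nitroalkane. The oxygen O4 takes H6 from C6: H6-O4 forms and H6-C6 breaks. In the same step C5-N2 breaks, which detaches the nitrogen and both its oxygen atoms from the carbon skeleton. C6-C5 rises to a double bond in `C[C:5](C)=[CH:6]C1OCCO1`, where C6 now bears one hydrogen beside the dioxolane ring. The departing fragment is nitrous acid, `[O:9]=[N:2][OH:4]`, in which O4 bears the former H6. On geometries from B3LYP-D3(BJ)/def2-SVP throughout: electronic energies in the gas phase, with barriers from the reactant at its lowest located minimum. This step's barrier is 42.3 kcal/mol at B3LYP/def2-SVP and 43.0 kcal/mol at B3LYP-D3(BJ)/def2-SVP: it moves by +0.7 kcal/mol. The class's own record, 94 steps computed alike: a median move of +0.4 kcal/mol, eight of ten from -0.3 kcal/mol to +1.1 kcal/mol: this step lies inside that span. Little comes from the class's median move, +0.4 kcal/mol, so look to the allowance; for a next step computed alike expect the barrier at B3LYP-D3(BJ)/def2-SVP within 0.7 kcal/mol of its barrier at B3LYP/def2-SVP plus the class's median: in eight of ten cases or more a counted step stayed within the allowance. If nothing is added, this step's barrier at B3LYP/def2-SVP is 0.7 kcal/mol off the one at B3LYP-D3(BJ)/def2-SVP; the median puts the sum at 42.7 kcal/mol, a distance of 0.3 kcal/mol: within the allowance. The 94 steps counted include this step.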